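As drawn, the azide `C[Si](C)(C)[N:5]=[N+:8]=[N-:1]` carries a trimethylsilyl group on N5, with N8 in the middle of the chain and N1 at its free end. The alkene `[CH2:4]=[CH:7]C(N)=O` bears a primary amide group on C7, while C4 is an unsubstituted methylene end. In the product `C[Si](C)(C)[N:5]1[CH2:4][C@H:7](C(N)=O)[N:1]=[N:8]1` two bonds are new: N5-C4 forms and N1-C7 forms. C4-C7 and N5-N8 drop to single bonds, and the reacting atoms make up a ring of five atoms at the transition state, where the amide carbonyl group is s-cis to the reacting C4-C7 double bond.

From the structures alone, the forecaster reasoned that the polarities of the two partners would work in the same direction in this orientation. It reasoned that additions of this kind to plain alkenes are slow, and that the amide group should place the barrier toward the low side of its range. The silyl group was expected to cost little in electronic energy. The forecaster argued that trading two pi bonds for two sigma bonds should release much energy, and that ring closure and lost conjugation of the alkene would temper this slightly.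

A convention comes before any energy: unless something else is named, an energy here is an electronic energy at ωB97M-V/def2-TZVP on geometries from B3LYP-D3(BJ)/def2-SVP in the gas phase, and a barrier is counted from the separated molecules. For this saddle point the calculation gives a 16.8 kcal/mol barrier in electronic energy above the separated molecules at ωB97M-V/def2-TZVP//B3LYP-D3(BJ)/def2-SVP in the gas phase. The blind forecast of 16.5 kcal/mol for the barrier in electronic energy above the separated molecules at ωB97M-V/def2-TZVP//B3LYP-D3(BJ)/def2-SVP in the gas phase lies 0.3 kcal/mol under the calculated value and counts as a hit. The overall energy change is a reaction energy of -26.1 kcal/mol in electronic energy between the separate, relaxed molecules of the two sides at ωB97M-V/def2-TZVP//B3LYP-D3(BJ)/def2-SVP in the gas phase. On that quantity, the blind forecast of -29.0 kcal/mol for the reaction energy in electronic energy between the separate, relaxed molecules of the two sides at ωB97M-V/def2-TZVP//B3LYP-D3(BJ)/def2-SVP in the gas phase lies 2.9 kcal/mol under the calculated value.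

The same saddle point can be quoted in other kinds of energy. With vibrational zero-point terms, going from electronic energy to electronic energy with zero-point energy at B3LYP-D3(BJ)/def2-SVP in the gas phase raises the barrier, counted from the separated molecules, by 1.5 kcal/mol. Next, going from electronic energy to enthalpy at B3LYP-D3(BJ)/def2-SVP in the gas phase moves the barrier, counted from the separated molecules, by 0.7 kcal/mol, which counts as about the same. The free energy of activation is the difference in free energy between the saddle point and the starting molecules, thermal and entropic terms included. Here one finds a 32.1 kcal/mol barrier in free energy (harmonic, 1 atm) above the separated molecules at ωB97M-V/def2-TZVP//B3LYP-D3(BJ)/def2-SVP in the gas phase. Treating the low modes differently yields a 32.5 kcal/mol barrier in free energy (low modes after Grimme, 1 atm) above the separated molecules at ωB97M-V/def2-TZVP//B3LYP-D3(BJ)/def2-SVP in the gas phase. Changing the standard state leads to a 30.2 kcal/mol barrier in free energy (harmonic, 1 M) above the separated molecules at ωB97M-V/def2-TZVP//B3LYP-D3(BJ)/def2-SVP in the gas phase.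

The level of theory is the remaining variable. On fixed geometries, the barrier in electronic energy above the separated molecules in the gas phase, always with the saddle point and the minima on both sides as optimised at B3LYP-D3(BJ)/def2-SVP, comes to 11.0 kcal/mol at B3LYP-D3(BJ)/def2-SVP, 9.7 kcal/mol at B3LYP-D3(BJ)/6-31G(d), 13.3 kcal/mol at M06-2X/6-31G(d), 19.1 kcal/mol at M06-2X/def2-TZVP and 16.8 kcal/mol at ωB97M-V/def2-TZVP. Among the individual shifts, set against B3LYP-D3(BJ)/def2-SVP, B3LYP-D3(BJ)/6-31G(d)//B3LYP-D3(BJ)/def2-SVP lowers the barrier, counted from the separated molecules, by 1.3 kcal/mol, both in electronic energy in the gas phase. With the other functional, set against B3LYP-D3(BJ)/def2-SVP, M06-2X/6-31G(d)//B3LYP-D3(BJ)/def2-SVP raises the barrier, counted from the separated molecules, by 2.3 kcal/mol, both in electronic energy in the gas phase. Finally, set against B3LYP-D3(BJ)/def2-SVP, M06-2X/def2-TZVP//B3LYP-D3(BJ)/def2-SVP raises the barrier, counted from the separated molecules, by 8.1 kcal/mol, both in electronic energy in the gas phase.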